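`[CH2:6]=[N+:4]=[N-:7].Fc1cc(F)cc([C:1]#[CH:2])c1>>Fc1cc(F)cc([C:1]2=[CH:2][N:7]=[N:4][CH2:6]2)c1`

`[CH2:6]=[N+:4]=[N-:7].c1coc([C:1]#[CH:2])n1>>c1coc([C:1]2=[CH:2][N:7]=[N:4][CH2:6]2)n1`

Each of the two reactions drawn here, read from left to right, is a 1,3-dipolar cycloaddition of a diazo compound to an alkyne.

The single change between the two structures is the group on C1: the 3,5-difluorophenyl member carries a benzene ring with fluorine atoms at both positions meta to C1, and the oxazol-2-yl member carries an oxazole ring, a five-membered ring of three carbons, one nitrogen and one oxygen, joined to C1 through the carbon that lies between its nitrogen and its oxygen. The diazo partner in both members is diazomethane, a chain of three atoms: the methylene carbon C6 at one end, the middle nitrogen N4 with the formal positive charge, and the terminal nitrogen N7 with the formal negative charge. The other partner in each member is a terminal alkyne, with C1 and C2 joined by a triple bond and C2 bearing hydrogen. In both members two bonds form, C6-C1 and N7-C2, and no bond breaks outright. C6-N4 drops to a single bond, and C1-C2 becomes a double bond. The changed group sits directly on a reacting atom: C1 gains a bond to C6. Each product is a five-membered ring, running C1, C2, N7, N4, C6, with a double bond from N7 to N4.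

For either member a barrier is the height above the separated molecules; both media use one set of geometries, optimised in the gas phase; all barriers here are electronic energies from one level, B3LYP-D3(BJ)/def2-SVP; gaps of 1.0 kcal/mol or less are left uncalled.

In the gas phase, the 3,5-difluorophenyl member has a barrier of 14.0 kcal/mol and the oxazol-2-yl member one of 8.0 kcal/mol: the oxazol-2-yl member has the lower barrier, by 6.0 kcal/mol.

For the 3,5-difluorophenyl member the barrier in a conductor-like polarizable continuum model of toluene is 14.6 kcal/mol, for the oxazol-2-yl member it is 9.2 kcal/mol; the oxazol-2-yl member's is the lower by 5.4 kcal/mol.

The barriers move by +0.6 kcal/mol for the 3,5-difluorophenyl member and by +1.2 kcal/mol for the oxazol-2-yl member between the gas phase and the conductor-like model of toluene; the oxazol-2-yl member's barrier less the 3,5-difluorophenyl member's makes a gap of -6.0 kcal/mol before the change and of -5.4 kcal/mol after, a move of 0.6 kcal/mol.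

For the 326 pairs counted in this class, which 312 reactions make up, barriers move by 0.9 kcal/mol in the median, gaps by 0.3 kcal/mol, each taken without its sign; in eight of ten pairs the gap moves by 0.7 kcal/mol at most; among the 225 pairs with a called gap in the gas phase the order is the same in the conductor-like model of toluene for 211, the other way round for none and too close to call for 14; the count takes in this pair too.

With a further pair of the class in view, carry the gap over from the gas phase to the conductor-like model of toluene unchanged and allow 0.7 kcal/mol, which covers eight cases of ten; the barriers themselves move at least twice as far: 0.9 kcal/mol in the median against 0.3 kcal/mol; these numbers are on the change of medium alone, not on how true the continuum model is.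

This pair's gap moves by 0.6 kcal/mol, within the allowance of 0.7 kcal/mol; the pair's order holds: the oxazol-2-yl member has the lower barrier in the gas phase and in the conductor-like model of toluene.

How often such an estimate holds was counted on some computed cases of the class; for further cases it may hold less often.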